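`C[Si](C)(C)[C:8]([CH:5]=[CH2:7])=[CH2:2].N#C[C:1]#[CH:9]>>C[Si](C)(C)[C:8]1=[CH:5][CH2:7][C:1](C#N)=[CH:9][CH2:2]1`

`C[C:8]([CH:5]=[CH2:7])=[CH2:2].N#C[C:1]#[CH:9]>>C[C:8]1=[CH:5][CH2:7][C:1](C#N)=[CH:9][CH2:2]1`

Each of the two reactions drawn here, read from left to right, is a Diels-Alder reaction with an alkyne as the dienophile.

What stays the same in both reactions is the alkyne, which carries a cyano group on C1 and a hydrogen on C9, and the four-carbon chain of the diene, which runs from the methylene end C2 through C8 and C5 to the methylene end C7. In each reaction two bonds form, C7-C1 and C2-C9, and these join the ends of the chain to the two alkyne carbons. No bond breaks as drawn. Instead, C7-C5 drops to a single bond, C8-C2 drops to a single bond, C5-C8 rises to a double bond, and C1-C9 drops from a triple to a double bond. The one group that is changed sits on C8: the trimethylsilyl member has a trimethylsilyl group there, attached through its silicon atom, and the methyl member has a methyl group. C8 is an inner atom of the diene and takes part in neither new bond; it is bonded directly to C2, an atom of the new bond C2-C9. Each product is a six-membered carbon ring with double bonds at C5-C8 and C1-C9 and methylene groups at C2 and C7. The changed group stays on C8, and the cyano group stays on C1, opposite it across the ring.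

The level and the medium stay the same throughout: B3LYP-D3(BJ)/def2-SVP, in the gas phase; one set of geometries, from B3LYP-D3(BJ)/def2-SVP, serves both kinds of energy, and the harmonic frequencies come from there too; no lower barrier is named where the two lie within 1.0 kcal/mol; a barrier means, for both members, the height above the separated molecules; the free energies are for 298.15 K, each molecule taken as an ideal gas at 1 atm; the free energy, unlike the electronic energy, counts that two separate molecules give up free motion to reach one saddle point. In electronic energy, the trimethylsilyl member has a barrier of 11.5 kcal/mol and the methyl member one of 13.3 kcal/mol; between the two lies a gap of 1.8 kcal/mol, the trimethylsilyl member being the lower. In free energy the calculation gives 22.9 kcal/mol for the trimethylsilyl member and 24.6 kcal/mol for the methyl member; between the two lies a gap of 1.7 kcal/mol, the trimethylsilyl member being the lower. The change from electronic energy to free energy moves the trimethylsilyl member's barrier by +11.4 kcal/mol and the methyl member's by +11.3 kcal/mol; the gap between the two, counted as the methyl member's barrier less the trimethylsilyl member's, changes from +1.8 kcal/mol to +1.7 kcal/mol, by 0.1 kcal/mol. Over 215 counted pairs, made of 239 reactions of this class, the sizes of the moves have these medians: 12.5 kcal/mol for a barrier, 0.4 kcal/mol for a gap; for eight of ten gaps the move is 0.7 kcal/mol or less; of the 138 pairs with a called gap in electronic energy the order is the same in free energy for 126, the other way round for none and too close to call for 12; the class's count takes in this pair too. When a further pair of the class is taken up, the gap in electronic energy carries over to free energy as it is, within 0.7 kcal/mol in eight cases of ten; a barrier by itself moves by 12.5 kcal/mol in the median, at least twice as far as a gap (0.4 kcal/mol); how true the harmonic treatment is lies outside these numbers. This pair's own move of the gap, 0.1 kcal/mol, lies within the 0.7 kcal/mol that covers eight cases of ten; and the order stands: the lower barrier is the trimethylsilyl member's in electronic energy and in free energy.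

How often such an estimate holds was counted on some computed cases of the class; for further cases it may hold less often.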